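`CC(=O)[C@@H:1]1[CH2:8][C:7](c2ccccc2)=[N:3]1>>CC(=O)/[CH:1]=[N:3]\[C:7](c1ccccc1)=[CH2:8]`

`F[C@@H:1]1[CH2:8][C:7](c2ccccc2)=[N:3]1>>F/[CH:1]=[N:3]\[C:7](c1ccccc1)=[CH2:8]`

As drawn, from left to right, either reaction is a four-electron ring opening of a 1-azetine.

The acetyl member and the fluoro member share one four-membered ring made of C1, C8, C7 and N3. C7 and N3 are joined by a double bond, C7 carries a phenyl group, C8 is a plain methylene carbon, and C1 holds one hydrogen and the group that differs. One bond breaks in each reaction: C1-C8, the ring bond between the two saturated carbons. No new bond forms between atoms that were apart. The other ring bonds stay in place and change their drawn order: C8-C7 rises to a double bond, N3-C1 rises to a double bond, and C7-N3 drops to a single bond. The one change between the members stands directly on C1, an atom of the breaking bond: the acetyl member has an acetyl group there, joined through its carbonyl carbon, and the fluoro member has a fluorine atom. Each product is an open chain running C1, N3, C7, C8, with two double bonds and a methylene end at C8. The far end of that chain, C1, bears the acetyl group in the acetyl member and the fluorine atom in the fluoro member.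

Each structure is the one optimised at B3LYP-D3(BJ)/def2-SVP, whatever the level of its energy; the zero of both barriers is the reactant at its lowest located minimum; a gap is called only where it is larger than 1.0 kcal/mol; all barriers here are electronic energies in the gas phase.

The acetyl member's barrier stands at 33.1 kcal/mol and the fluoro member's at 41.0 kcal/mol at B3LYP-D3(BJ)/def2-SVP: the two lie 7.9 kcal/mol apart, and the acetyl member has the lower barrier.

The acetyl member comes to a barrier of 31.8 kcal/mol at B3LYP-D3(BJ)/def2-TZVP, the fluoro member to one of 40.2 kcal/mol; between the two lies a gap of 8.4 kcal/mol, the acetyl member being the lower.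

With the change of level the acetyl member's barrier moves by -1.3 kcal/mol and the fluoro member's by -0.8 kcal/mol; the fluoro member's barrier less the acetyl member's makes a gap of +7.9 kcal/mol before the change and of +8.4 kcal/mol after, a move of 0.5 kcal/mol.

Over 399 counted pairs, made of 336 reactions of this class, the median size of a barrier's move is 1.3 kcal/mol, that of a gap's move 0.3 kcal/mol; 1.0 kcal/mol or less is the move of eight gaps in ten; counted over the 266 pairs whose gap is called at B3LYP-D3(BJ)/def2-SVP: the same order at B3LYP-D3(BJ)/def2-TZVP in 243, the other order in none, too close to call in 23; this pair is among those counted.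

With a further pair of the class in view, the gap at B3LYP-D3(BJ)/def2-SVP carries over to B3LYP-D3(BJ)/def2-TZVP as it is, within 1.0 kcal/mol in eight cases of ten; a single barrier is another matter: its median move, 1.3 kcal/mol, is at least twice the gap's, 0.3 kcal/mol; what is counted is what the change of level does to a pair's gap, not the error of either level.

Here the gap moves by 0.5 kcal/mol, which is within the allowance of 1.0 kcal/mol; and the order stands: the lower barrier is the acetyl member's at B3LYP-D3(BJ)/def2-SVP and at B3LYP-D3(BJ)/def2-TZVP.

How often such an estimate holds was counted on some computed cases of the class; for further cases it may hold less often.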